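Look at `[O:6]=[CH:7]CC1[CH2:8][CH2:1]1` going to `[OH:6][CH2:7]CC1[CH:8]=[CH:1]1`, and start where the forecaster started. The forecaster pictured a double hydrogen transfer inside one molecule, in which the three-membered ring would hand two hydrogens to the aldehyde group. You can read the bookkeeping off the drawing yourself. C8-H8 breaks and C7-H8 forms. C1-H1 breaks and O6-H1 forms. The ring bond C8-C1 rises to a double bond, and O6-C7 drops to a single bond.

What would that cost? The forecaster reasoned that H8 would have to travel through a tight, badly bent arrangement, since the two carbons that exchange it were thought to lie close along the chain. The forecaster judged the route of H1 toward oxygen to be the easier one, but it reasoned that both hydrogens would have to move in the same event. The forecaster also argued that the unsaturated three-membered ring of the product should be costly to make, and that reducing the carbonyl group would not pay for it. From a product so costly to reach, the forecaster inferred a barrier that should stand above the energy of the reaction.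

And the look of the saddle point? The forecaster concluded that a climb of this kind should give a late transition state, with the new bonds to hydrogen fairly advanced. It reasoned that the new carbon-hydrogen contact would be stretched beyond a normal bond yet clearly forming. The forecaster thought the new oxygen-hydrogen contact should be the shorter of the two, since oxygen was expected to bind its hydrogen sooner.

Now the calculation, geometry to begin with. The reacting atoms form a ring of six atoms at the saddle point, and the vibration that carries the molecule across it has a single imaginary frequency of 1578i cm-1. How long is the new bond to carbon? The optimised structure has C7-H8 measuring 1.40 Å at the transition state, and the forecast of 1.40 Å for C7-H8 is exactly the calculated value and counts as a hit. Next, the bond to oxygen. The same structure shows O6-H1 measuring 1.09 Å. The forecast of 1.20 Å for O6-H1 is 0.11 Å longer than the calculated value and counts as a hit. The two bonds being given up appear as C8-H8 measuring 1.39 Å and C1-H1 measuring 1.56 Å.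

You need a convention before any energy is named: energies are given in electronic energy at M06-2X/def2-TZVP//B3LYP-D3(BJ)/def2-SVP in the gas phase, unless something else is named, and a barrier is counted from the minimum at the reactant end of the path. How high is the climb? The computed path has a 77.0 kcal/mol barrier in electronic energy above the minimum at the reactant end of the path at M06-2X/def2-TZVP//B3LYP-D3(BJ)/def2-SVP in the gas phase. On that height, the blind forecast of 80.0 kcal/mol for the barrier in electronic energy above the minimum at the reactant end of the path at M06-2X/def2-TZVP//B3LYP-D3(BJ)/def2-SVP in the gas phase lies 3.0 kcal/mol over the calculated value.

One question is left: how far have the bonds come at the top? A word on terms: by bond order is meant the Wiberg bond order in the IAO basis, by charge the IAO charge, at B3LYP-D3(BJ)/def2-SVP. For the hydrogen that goes to carbon, C8-H8 has covered 52% of the way to its product bond order at the transition state, and C7-H8 has covered 49% of the way to its product bond order. For the hydrogen that goes to oxygen, C1-H1 has covered 72% of the way to its product bond order, and O6-H1 has covered 70% of the way to its product bond order. Over the whole set, the four forming and breaking bonds have made 61% of their change in bond order on average. Concerning the position of the saddle point along the path, the blind forecast that the transition state would be late holds: this is a late transition state.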